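A: The bond to be made in `COc1cccc([C-:9]([CH:6]=[CH2:3])[N+:5]#[C:4]C)c1>>COc1cccc([C:9]2=[CH:6][CH2:3][C:4](C)=[N:5]2)c1` is C4-C3, and the drawing breaks none.
B: Then what else moves in the drawing?
A: C6-C3 drops to a single bond and C9-C6 rises to a double bond. C4-N5 is drawn triple on the left and double on the right.
B: And the charges?
A: On the left C9 bears the formal minus and N5 the formal plus; on the right both are neutral.
B: Which groups ride along?
A: C9 carries the aryl ring with its methoxy group, and C4 carries a methyl group. C6 and C3 form the vinyl group on C9.
B: What about N5?
A: N5 is bonded to C9 and to C4 on both sides of the arrow, and C9 keeps its bond to the aryl ring.
B: What ring comes out?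
A: The product holds a five-membered ring with one nitrogen and four carbons. Going round it one meets C9, C6, C3, C4, N5 and then C9 again.
A: As drawn, from left to right, this step is a 1,5-electrocyclisation of a C-vinyl nitrile ylide.
B: Let us walk along the path. Which terms apply to the numbers?
A: What follows is electronic energy at B3LYP-D3(BJ)/def2-SVP in the gas phase wherever nothing else is named, with each barrier counted from the minimum at the reactant end of the path. By bond order is meant the Wiberg bond order in the IAO basis, by charge the IAO charge.
B: Take C4 and C3: what distance separates them at the head of the stretch in which the bonds change?
A: In the calculation, at 1% of the stretch of the path in which the bonds change the electronic energy at B3LYP-D3(BJ)/def2-SVP in the gas phase is 7.5 kcal/mol above the minimum at the reactant end of the path, with C4-C3 at 2.77 Å (bond order 0.13).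
B: Where does the transition state lie?
A: The transition state lies at 32% of the stretch of the path in which the bonds change.
B: How high is it?
A: The calculation finds a barrier in electronic energy above the minimum at the reactant end of the path at B3LYP-D3(BJ)/def2-SVP in the gas phase that comes to 11.6 kcal/mol. Beside it stands a barrier in electronic energy above the minimum at the reactant end of the path at ωB97M-V/def2-TZVP//B3LYP-D3(BJ)/def2-SVP in the gas phase that comes to 9.1 kcal/mol.
B: How far has the bond change come at the transition state?
A: Judged by how far the bond change has come at the transition state, 25% (under 40% early, over 60% late), the transition state is early; the per cent of the stretch says where it lies on the way, which is another measure. Along the path the bonds change in one stage.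
B: At what point on the way does C4-C3 reach the middle of its change?
A: C4-C3 reaches half of its change at 52% of the stretch of the path in which the bonds change.
B: And where does C4-C3 stand further along?
A: On the computed path, at 95% of the stretch of the path in which the bonds change the electronic energy at B3LYP-D3(BJ)/def2-SVP in the gas phase is 27.8 kcal/mol below the minimum at the reactant end of the path, with C4-C3 at 1.70 Å (bond order 0.94). At 95% of that stretch the path is not yet at its end: the energy there lies 14.9 kcal/mol above the minimum at the product end of the path. The step as drawn has a -42.7 kcal/mol reaction energy in electronic energy between the minima at the two ends of the path at B3LYP-D3(BJ)/def2-SVP in the gas phase. With the geometries unchanged, a better level, ωB97M-V/def2-TZVP, gives this step a reaction energy of -51.8 kcal/mol.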